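What happens to the barrier and the transition state of this cycloaddition when the group on the side chain of the aldehyde is changed from difluoromethyl to oxazol-2-yl?

The structures come first, and the oxazol-2-yl member is drawn as `C1CC12[CH:5]=[CH:9][CH:2]=[CH:1]2.c1coc(C[CH:8]=[O:6])n1>>c1coc(C[C@@H:8]2[C@H:5]3C4(CC4)[C@H:1]([CH:2]=[CH:9]3)[O:6]2)n1`. The diene is `[CH:9]1=[CH:5]C2([CH:1]=[CH:2]1)CC2`, a five-membered ring with a three-membered ring spiro-fused at the carbon that joins C1 and C5. No group other than that spiro carbon and a hydrogen sits on either diene end. The aldehyde `[O:6]=[CH:8]Cc1ncco1` brings C8 and O6. The difluoromethyl member uses the same diene, with `[O:6]=[CH:8]CC(F)F` as its aldehyde. Two bonds form, C5-C8 and C1-O6. As drawn, C5-C9, C2-C1 and C8-O6 drop to single bonds, while C9-C2 rises to a double bond. The varied group sits on no reacting atom. It is attached to the methylene carbon that C8 bears, one atom removed from a carbon that gains a bond.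

The forecaster argued that the barrier would depend mainly on how electron-poor the group would make C8. The forecaster reasoned that both groups would have to act through the methylene. In the forecaster's view the two fluorines would pull on C8 harder than the oxazol-2-yl ring. The forecaster judged that other effects of the ring would roughly cancel, and that the inductive pull would decide. The difluoromethyl member was expected to have the lower barrier by a definite gap.

Energies are given in electronic energy at ωB97M-V/def2-TZVP//B3LYP-D3(BJ)/def2-SVP in the gas phase and a barrier is counted from the separated molecules, unless something else is named. On the order of the two members, the blind forecast that the difluoromethyl member would have the lower barrier does not hold: the barrier in electronic energy above the separated molecules at ωB97M-V/def2-TZVP//B3LYP-D3(BJ)/def2-SVP in the gas phase for the oxazol-2-yl member, 18.7 kcal/mol, is lower than that for the difluoromethyl member, 19.8 kcal/mol. The blind forecast of 1.5 kcal/mol for the gap by which the difluoromethyl member would lie below the other, both barriers taken in electronic energy above the separated molecules at ωB97M-V/def2-TZVP//B3LYP-D3(BJ)/def2-SVP in the gas phase, came out 2.6 kcal/mol too large. Going from the difluoromethyl group to the oxazol-2-yl group, the barrier in electronic energy above the separated molecules at ωB97M-V/def2-TZVP//B3LYP-D3(BJ)/def2-SVP in the gas phase of the oxazol-2-yl member lies 1.1 kcal/mol below that of the difluoromethyl member.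

Now the transition states. By bond order is meant the Wiberg bond order in the IAO basis, at B3LYP-D3(BJ)/def2-SVP. The varied group stands one atom from C8. The inquiry therefore opens at C5-C8, the new bond of that carbon, and then moves to C1-O6, the new bond of its oxygen. The two members are about the same in the C5-C8 distance, the C1-O6 distance, the share of its change in bond order that C5-C8 has made and the share of its change in bond order that C1-O6 has made, all at the transition state. Member by member, at the transition state of the difluoromethyl member, C5-C8 is further along than C1-O6, and at the transition state of the oxazol-2-yl member, C5-C8 is further along than C1-O6. As for the place on the path, the transition state is central in both members.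

At the end of the step, the reaction energy in electronic energy between the separate, relaxed molecules of the two sides at ωB97M-V/def2-TZVP//B3LYP-D3(BJ)/def2-SVP in the gas phase for the difluoromethyl member, -10.6 kcal/mol, and that for the oxazol-2-yl member, -10.6 kcal/mol, are about the same. For comparison, the barrier in electronic energy above the separated molecules at B3LYP-D3(BJ)/def2-SVP in the gas phase for the oxazol-2-yl member, 15.3 kcal/mol, is lower than that for the difluoromethyl member, 16.9 kcal/mol.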